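What at the transition state goes with the barrier when we swap one group on a terminal alkyne? Let us draw the two reactions on the board. The first is `Fc1ccccc1C[C:5]#[CH:8].C[S:3][OH:7]>>C[S@:3]([C:5](Cc1ccccc1F)=[CH2:8])=[O:7]`, and the second is `CC(C)OC[C:5]#[CH:8].C[S:3][OH:7]>>CC(C)OC[C:5](=[CH2:8])[S@@:3](C)=[O:7]`. The partner in both is `C[S:3][OH:7]`. Reading the drawings, S3 bonds to C5, the inner alkyne carbon, while H7 leaves O7 and lands on C8, the terminal carbon. Two bonds form, C5-S3 and C8-H7, and O7-H7 breaks. O7 stays bonded to S3.

Now the swap. C5 carries a methylene carbon, and that methylene carries the group we vary: 2-fluorophenyl in one reaction, isopropoxy in the other. The varied group therefore stands on no reacting atom but on a neighbour of one. Does a swap at that distance reach the barrier at all? Does it reach the transfer of H7, the new bond to sulfur, or the charges on the reacting atoms?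

Let us put energies on this. Unless the sentence names something else, read every energy as electronic energy at ωB97M-V/def2-TZVP on geometries from B3LYP-D3(BJ)/def2-SVP in the gas phase and every barrier as measured from the complex of the two partners. For the swap itself, from the 2-fluorophenyl member to the isopropoxy member the barrier in electronic energy above the complex of the two partners at ωB97M-V/def2-TZVP//B3LYP-D3(BJ)/def2-SVP in the gas phase goes down by 2.6 kcal/mol, from 18.9 kcal/mol to 16.3 kcal/mol. On the board beside that goes a 16.1 kcal/mol barrier in electronic energy above the complex of the two partners at B3LYP-D3(BJ)/def2-SVP in the gas phase for the 2-fluorophenyl member. Next to it we write a 13.6 kcal/mol barrier in electronic energy above the complex of the two partners at B3LYP-D3(BJ)/def2-SVP in the gas phase for the isopropoxy member.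

Now we look at each transition state. Bond orders are Wiberg bond orders in the IAO basis and charges are IAO charges, at B3LYP-D3(BJ)/def2-SVP. Overall, the transition state is early in both members. What about C5-S3, the new bond on the carbon that holds the methylene, and the charges on C8, O7 and H7? The two members are about the same in the share of its change in bond order that C5-S3 has made, the charge on C8, the charge on O7 and the charge on H7, all at the transition state.

Then the hydrogen in transit. How much of C8-H7 has formed in each member? The share of its change in bond order that C8-H7 has made at the transition state of the 2-fluorophenyl member, 37%, is larger than that at the transition state of the isopropoxy member, 31%. And the bond that H7 leaves, O7-H7? The share of its change in bond order that O7-H7 has made at the transition state of the 2-fluorophenyl member, 38%, is larger than that at the transition state of the isopropoxy member, 31%. Inside each member, how do the two bonds at H7 stand to each other? At the transition state of the 2-fluorophenyl member, O7-H7 and C8-H7 are about equally far along, and O7-H7 and C8-H7 are about equally far along at the transition state of the isopropoxy member.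

Where does each path end? The reaction energy in electronic energy between the minima at the two ends of the path at ωB97M-V/def2-TZVP//B3LYP-D3(BJ)/def2-SVP in the gas phase for the 2-fluorophenyl member, -25.5 kcal/mol, and that for the isopropoxy member, -26.4 kcal/mol, are about the same.

That leaves the two atoms joined by the new bond. For the sulfur end, the calculation has S3 with a charge of 0.61 e at the transition state of the 2-fluorophenyl member and S3 with a charge of 0.63 e at the transition state of the isopropoxy member. At the carbon end, the charge on C5 at the transition state of the 2-fluorophenyl member, -0.02 e, is more positive than that at the transition state of the isopropoxy member, -0.07 e. Does the charge on C5 go along with the barrier in this pair? In this pair the lower barrier in electronic energy above the complex of the two partners at ωB97M-V/def2-TZVP//B3LYP-D3(BJ)/def2-SVP in the gas phase goes with the more negative charge on C5 at the transition state.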